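`CC(=O)O[CH:3]=[CH2:6].CC(C)[C:9](=[O:4])[O:10][OH:5]`

Question: how high is the barrier of this step, and what does that number depend on?

In the alkene, C3 carries an acetoxy group through the ester oxygen, and C6 is a methylene end. In the peracid, O5 bears H5 and is joined to O10. O10 sits on C9, which also carries the carbonyl oxygen O4 and an isopropyl group. Drawn in full, the step is `CC(=O)O[CH:3]=[CH2:6].CC(C)[C:9](=[O:4])[O:10][OH:5]>>CC(=O)O[C@@H:3]1[CH2:6][O:5]1.CC(C)[C:9]([OH:4])=[O:10]`. The step drawn here, read from left to right, is an epoxidation of an alkene by a peracid (the Prilezhaev reaction). C6-O5, C3-O5 and H5-O4 form, while O5-H5 and O5-O10 break. C6-C3 drops to a single bond, C9-O4 drops to a single bond and O10-C9 rises to a double bond.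

The forecaster reasoned that the ester oxygen on C3 would give a lone pair to the double bond, and that the acetyl carbonyl would pull that density back. The vinyl ester should therefore be a poorer donor than a simple alkyl-substituted alkene, and the oxygen transfer should be a bit slower. The isopropyl group on C9 was thought to make O5 slightly less electrophilic. The forecaster concluded that the saddle point would lie somewhat above that of a plain peracid with a simple alkene. The forecaster reasoned that a weak O5-O10 bond and the O5-H5 bond would be traded for two strong carbon-oxygen bonds and an oxygen-hydrogen bond, offset by loss of the carbon-carbon pi bond and by the three-membered ring. The step should therefore release energy.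

For the numbers that follow, energies are given in electronic energy at ωB97M-V/def2-TZVP//B3LYP-D3(BJ)/def2-SVP in the gas phase and a barrier is counted from the separated molecules, unless something else is named. The calculation gives a 25.2 kcal/mol barrier in electronic energy above the separated molecules at ωB97M-V/def2-TZVP//B3LYP-D3(BJ)/def2-SVP in the gas phase. The blind forecast of 18.0 kcal/mol for the barrier in electronic energy above the separated molecules at ωB97M-V/def2-TZVP//B3LYP-D3(BJ)/def2-SVP in the gas phase came out 7.2 kcal/mol too low.

The same saddle point can be quoted in other kinds of energy. Zero-point energy brings a 25.0 kcal/mol barrier in electronic energy with zero-point energy above the separated molecules at ωB97M-V/def2-TZVP//B3LYP-D3(BJ)/def2-SVP in the gas phase. Enthalpy brings a 24.9 kcal/mol barrier in enthalpy above the separated molecules at ωB97M-V/def2-TZVP//B3LYP-D3(BJ)/def2-SVP in the gas phase. The harmonic treatment yields a 35.5 kcal/mol barrier in free energy (harmonic, 1 atm) above the separated molecules at ωB97M-V/def2-TZVP//B3LYP-D3(BJ)/def2-SVP in the gas phase. Grimme's treatment of the low modes yields a 37.5 kcal/mol barrier in free energy (low modes after Grimme, 1 atm) above the separated molecules at ωB97M-V/def2-TZVP//B3LYP-D3(BJ)/def2-SVP in the gas phase.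

The standard state of a free energy for a dissolved species is a fixed molar concentration, in place of the fixed pressure of a gas. On that footing the harmonic value becomes a 33.6 kcal/mol barrier in free energy (harmonic, 1 M) above the separated molecules at ωB97M-V/def2-TZVP//B3LYP-D3(BJ)/def2-SVP in the gas phase. The Grimme value becomes a 35.6 kcal/mol barrier in free energy (low modes after Grimme, 1 M) above the separated molecules at ωB97M-V/def2-TZVP//B3LYP-D3(BJ)/def2-SVP in the gas phase.

The level of theory is the remaining variable. Side by side, with the saddle point and the minima on both sides kept as optimised at B3LYP-D3(BJ)/def2-SVP, the barrier in electronic energy above the separated molecules in the gas phase comes to 14.0 kcal/mol at B3LYP-D3(BJ)/def2-SVP, 15.9 kcal/mol at B3LYP/6-31G(d), 12.5 kcal/mol at B3LYP-D3(BJ)/6-31G(d), 27.3 kcal/mol at M06-2X/6-311+G(d,p) and 25.2 kcal/mol at ωB97M-V/def2-TZVP. Set against the level of the geometry, in electronic energy in the gas phase, the change from B3LYP-D3(BJ)/def2-SVP to B3LYP/6-31G(d)//B3LYP-D3(BJ)/def2-SVP raises the barrier, counted from the separated molecules, by 1.9 kcal/mol. Likewise, in electronic energy in the gas phase, the change from B3LYP-D3(BJ)/def2-SVP to B3LYP-D3(BJ)/6-31G(d)//B3LYP-D3(BJ)/def2-SVP lowers the barrier, counted from the separated molecules, by 1.5 kcal/mol. In the same comparison, in electronic energy in the gas phase, the change from B3LYP-D3(BJ)/def2-SVP to M06-2X/6-311+G(d,p)//B3LYP-D3(BJ)/def2-SVP raises the barrier, counted from the separated molecules, by 13.3 kcal/mol.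

The step leads to the epoxide and the acid. The path has a reaction energy that comes to -52.6 kcal/mol in electronic energy between the minima at the two ends of the path at ωB97M-V/def2-TZVP//B3LYP-D3(BJ)/def2-SVP in the gas phase. The geometry's level gives a reaction energy that comes to -51.4 kcal/mol in electronic energy between the minima at the two ends of the path at B3LYP-D3(BJ)/def2-SVP in the gas phase. The separated molecules give a reaction energy that comes to -49.9 kcal/mol in electronic energy between the separate, relaxed molecules of the two sides at ωB97M-V/def2-TZVP//B3LYP-D3(BJ)/def2-SVP in the gas phase. The blind forecast of -58.0 kcal/mol for the reaction energy in electronic energy between the separate, relaxed molecules of the two sides at ωB97M-V/def2-TZVP//B3LYP-D3(BJ)/def2-SVP in the gas phase came out 8.1 kcal/mol too low.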